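`Cc1ccc(C(=O)NC2CC2)cc1-c1cc2c[n:7][n:1](-[c:6]3[cH:2]ccc[c:3]3[CH3:8])[c:9]2n([CH3:5])c1=O`

Begin at the cyclopropane ring, which sits on an amide nitrogen. The amide carbonyl is bonded to a benzene ring bearing a methyl group, and that ring is bonded to a six-membered lactam ring with a methyl group on its nitrogen. The lactam ring is fused to a five-membered ring holding N7 and N1, and N1 carries a further benzene ring through C6. The moving part is the bond N1-C6. No bond forms or breaks: this is a rotation about the bond between two aromatic rings, by way of the flat form. Around N1-C6, C3 bears a methyl group, C2 bears a hydrogen, C9 belongs to a fused ring and N7 is bare. In the flat form C9 lines up with C2, and N7 with C3.

The forecaster, working from the drawing alone, took the methyl on the lactam nitrogen beside C9 as the dominant feature, lying peri-like against the aryl ring on N1, while the bare N7 asked for little room. That methyl presses on C6 and on both ortho positions, the methyl on C3 adds to the pressure, and no conjugation across N1-C6 seemed strong enough to compete, so the ring was expected to stand almost square to the bicycle, slightly off because its flanks are unequal. In the flat form, the small H2 points into the methyl on the lactam nitrogen and the methyl on C3 faces the lone pair of N7, which keeps the larger groups apart and makes this the kinder of the two flat arrangements. The hydrogen-to-methyl contact still looked severe, though the wide exterior angles of the five-membered ring relieve it somewhat. The methyl against N7 was expected to add a further cost, partly offset by a weak attraction between H8 and N7. Bending of N1-C6 out of plane, splaying and methyl rotation were expected to absorb part of the strain, and on that reckoning the forecaster committed to a figure for the barrier.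

Barriers are gas-phase electronic energies above the starting form. The level is a learned one: OrbMol v2, a neural network potential that copies ωB97M-V/def2-TZVPD; only one starting conformer was followed. The calculation gives a climb of 19.4 kcal/mol to the saddle point. Start and end differ by 0.0 kcal/mol and count as level. For the barrier the guess was 16.0 kcal/mol, 3.4 kcal/mol too low. The twist of one ring against the other is about 85° in the starting form, 24° at the top of the barrier and about 70° in the final form. For the twist at the start the guess was 80°, about 5° too narrow. At the top of the barrier H5···H2 is down to 1.95 Å, and N7···H8 closes to 2.47 Å at the top of the barrier. The torsion angle C9-N1-C6-C3 is 144° at the top of the barrier. N1-C6 reads 1.44 Å at the top of the barrier, against 1.43 Å in the starting form and 1.43 Å in the final form. The angle N1-C6-C3 goes from 119° in the starting form to 121° at the top of the barrier and to 119° in the final form. A second flat form, C9 beside C3, was left out.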